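`C[C:1](=O)[N:9](N)[C:7](N)=[O:2]`

Take the ring of four reacting atoms at the saddle point of this step, C1, O2, C7 and N9, in the reaction `C[C:1](=O)[N:9](N)[C:7](N)=[O:2]>>C[C:1](=O)[O:2]/[C:7](N)=[N:9]/N`. What changes in this step is this: a carbon-oxygen bond forms, a carbon-nitrogen bond breaks, a carbon-nitrogen single bond becomes a double bond and a carbon-oxygen double bond becomes a single bond; the class of this step holds steps that start from one molecule, taken from two public data sets and computed anew, that share one pattern of such changes with it. For the class it counts which bonds change and which of them share an atom, nothing else in the molecule; no member has more than 10 non-hydrogen atoms.

What do you have at the start? You have one open-chain molecule with N9 at its centre. Three groups stand on N9: an amino group, an acetyl group joined through C1, and a carbonyl group joined through C7. N9 is therefore bonded to two carbonyl carbons. What else sits on those two carbons? C1 bears a methyl group and its own carbonyl oxygen, which takes no part in the bond changes. C7 bears a second amino group and O2, the oxygen of its double bond. Which atoms change partners? Look at C1 and its two neighbours in the ring. How many bonds form, and how many break? There is one of each: C1-O2 forms and N9-C1 breaks. In the same step, N9-C7 rises to a double bond and C7-O2 drops to a single bond. And what is new in the product? O2 now bridges C1 and C7, and N9, with its amino group, is doubly bonded to C7.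

Measured from the minimum at the reactant end of the path, the two barriers share one level, B3LYP-D3(BJ)/def2-SVP in the gas phase, which also gave geometries and harmonic frequencies; in this class one molecule passes through the saddle point. A barrier with zero-point energy is the electronic barrier plus the change in the energy that vibrations retain at absolute zero. For this step the calculation gives 44.8 kcal/mol in electronic energy and 43.2 kcal/mol with zero-point energy: its correction is -1.6 kcal/mol. In the 111 steps counted for this class the median correction is -2.5 kcal/mol, four in five from -2.8 kcal/mol to -1.6 kcal/mol; this step's correction lies at the upper end of that range. On a further step of the class take 2.5 kcal/mol off the electronic barrier and keep a margin of 0.9 kcal/mol: that held in at least four of five counted steps. Here: 44.8 kcal/mol less 2.5 kcal/mol leaves 42.3 kcal/mol, against 43.2 kcal/mol computed: 0.9 kcal/mol apart, inside the margin.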